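Take the bonds that have to be made and broken in `C[CH:2]=[N+:1]=[N-:6].CS[CH:4]=[CH2:7]>>CS[C@H:4]1[N:6]=[N:1][C@H:2](C)[CH2:7]1`: C2-C7 and N6-C4 are the two to be made, and every pair of atoms bonded on the left of the arrow stays bonded on the right. The step drawn here, read from left to right, is a 1,3-dipolar cycloaddition of a diazo compound to an alkene.

What are the two molecules? On the left stands `C[CH:2]=[N+:1]=[N-:6]`, the diazo compound. Follow its chain from the carbon C2 through the central nitrogen N1 to the end nitrogen N6. As drawn, C2 is doubly bonded to N1 and N1 is doubly bonded to N6; N1 carries a formal plus charge and N6 a formal minus charge. Beside it stands `CS[CH:4]=[CH2:7]`, the alkene, with its double bond between the methylene end C7 and the carbon C4.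

What do the reacting atoms bear? Go round them one at a time. C2 bears a methyl group and one hydrogen. C4 bears one hydrogen and a methylthio group, bonded through its sulfur. C7 bears two hydrogens and nothing else. N1 and N6 bear no group at all.

Which end meets which? The carbon end of the diazo compound, C2, is joined to the methylene end C7, and the nitrogen end, N6, is joined to C4, the carbon that bears the sulfur. Now read the right-hand side, `CS[C@H:4]1[N:6]=[N:1][C@H:2](C)[CH2:7]1`. Walk from C4 to N6, on to N1, to C2, to C7 and back to C4, and you have gone round a ring of five atoms.

What has become of the old multiple bonds? C2-N1 drops to a single bond, and C7-C4 drops to a single bond. N1 and N6 are drawn doubly bonded on both sides of the arrow, and in the ring neither carries a formal charge. The methyl group is still on C2, the methylthio group is still on C4, and C7 is now a ring methylene between those two carbons. C2 and C4 are both drawn as stereocentres.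

And on the way there? At the saddle point the reacting atoms form a ring of five atoms. How far have C2-C7 and N6-C4 come at that point, and where does this step stand among its like?

How far a bond has come means the share that it has made of its change in Wiberg bond order between the path's two ends; energies are electronic, at B3LYP-D3(BJ)/def2-SVP, in the gas phase, counted from the complex of the two partners. 15.3 kcal/mol is the barrier, -30.3 kcal/mol the reaction energy. The saddle point in numbers: C2-C7 2.19 Å (bond order 0.36) and N6-C4 2.41 Å (bond order 0.26). At the saddle point the two forming bonds have come 32% of their way on the mean; its class, 657 steps computed alike, has a median of 34%, with eight of ten from 27% to 39%: this step lies inside that span. Cut in two at their median reaction energy, -23.3 kcal/mol, these steps part so: the more downhill half has its saddle points at a median of 32%, the other half at 37%: in this class the bonds have come less far at the saddle points of the more downhill steps; this step is of the more downhill half. Three classes computed alike, in the order of their median reaction energies, each with that median and with the median of how far the bonds have come at its saddle points: a 1,3-dipolar cycloaddition of a nitrile oxide to an alkyne, 118 steps: -76.2 kcal/mol, 18%; this step's class, 657 steps: -23.3 kcal/mol, 34%; a Nazarov cyclisation, 34 steps: -2.8 kcal/mol, 45%. In this step's class the bonds have come within 7 points of the class's median in eight of ten or more of the steps: so much to allow for on a next step of the class; less far the more downhill that next step is. For steps of this kind the more reliable ωB97M-V/def2-TZVP puts the reaction energy about 8 kcal/mol lower than B3LYP-D3(BJ)/def2-SVP does, which would make it about -38 kcal/mol for this step. At ωB97M-V/def2-TZVP the median reaction energy for this step's class would be about -31 kcal/mol in place of -23.3 kcal/mol.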